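How high is the barrier for this one step, and how far has each reacting bond changed at its saddle point?

The step as drawn: `c1(c(Nc2ccc3OCCOc3c2)c(N(Cc2ccccn2)[C:7]([O:1][C:9](C)([CH3:5])C)=[O:8])c1=O)=O>>C[C:9](=[CH2:5])C.c1(Nc2c(N([C:7](=[O:1])[OH:8])Cc3ccccn3)c(c2=O)=O)ccc2OCCOc2c1`

Read left to right, the step is a loss of isobutene from a tert-butyl carbamate.

Reading the structures, for later me. C9 carries two plain methyl groups, the methyl carbon C5 and O1. C5 has three hydrogens in the reactant, and the one that moves is H5. O1 is bonded to C7, and C7 also carries the carbonyl oxygen O8 and a nitrogen. That nitrogen bears a pyridylmethyl group and a four-membered ring with two carbonyl groups.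

Now the bond changes. In the reactant H5 sits on C5; in the product it sits on O8. So O8-H5 forms, while C9-O1 and C5-H5 break: one bond forms, two break. C7-O8 becomes a single bond, O1-C7 rises to a double bond, and C9-C5 becomes a double bond. In the product, C5 is the methylene end of isobutene, and O1 is the carbonyl oxygen on C7.

Open questions: how long are the three reacting bonds at the transition state, and what bond orders do they carry there?

Reference lengths come next. The bonds that break have C9-O1 of length 1.47 Å at the reactant end of the path and a C5-H5 distance of 1.09 Å at the reactant end. The new bond has O8-H5 at 0.98 Å at the path's end.

The transition state shows O8-H5 at 1.43 Å and C9-O1 at 2.25 Å and C5-H5 at 1.24 Å at the saddle. Wiberg bond orders stem from GFN2-xTB. The forming and breaking bonds carry O8-H5 with a bond order of 0.26 at the saddle, C9-O1 with a bond order of 0.17 and C5-H5 with a bond order of 0.55. Among the bonds that change order stand C7-O8 with a bond order of 1.37, O1-C7 with a bond order of 1.47 and C9-C5 with a bond order of 1.36.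

That leaves the energy question. The zero is the path's first minimum, with gas-phase free energy (Grimme's treatment of low modes, at 298 K and 1 atm). The neural network potential OrbMol v2 produced both geometries and energies. The potential approximates ωB97M-V in def2-TZVPD. A small network taught on like steps at the potential's target DFT level corrected the electronic energies. For this step the computation gives a 35.3 kcal/mol barrier. And where do the products lie? This step carries a 9.7 kcal/mol reaction energy, from the first minimum to the last, with the products together as one complex. The barrier belongs to one initial conformer. Thermal terms were taken from the potential without the correction.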